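`C[C@@:6]1(c2ccc(Cl)cc2)[CH2:3][C:5](=O)[O:1]1`

Which of the bonds C3-C6, O1-C5, C3-C5 and C6-O1 break and which gain order in `C[C@@:6]1(c2ccc(Cl)cc2)[CH2:3][C:5](=O)[O:1]1>>C[C:6](c1ccc(Cl)cc1)=[O:1].O=[C:5]=[CH2:3]`, and how high is the barrier of this step?

As drawn, from left to right, this step is a [2+2] cycloreversion of a beta-lactone to a ketene and a carbonyl compound.

The reactant `C[C@@:6]1(c2ccc(Cl)cc2)[CH2:3][C:5](=O)[O:1]1` holds a four-membered lactone ring made of C6, C3, C5 and O1, and all four ring bonds change. C3-C6 breaks and O1-C5 breaks; these two bonds lie opposite each other in the ring and share no atom. C3-C5 and C6-O1, the other pair of ring bonds, each rise to a double bond. No bond forms between atoms that are unbonded in the reactant: each new double bond is built on a ring bond already drawn.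

C6 is the one stereocentre of the reactant: it bears a methyl group and a para-chlorophenyl group, and its ring neighbours are C3 and O1. C3 is a methylene carbon with two hydrogens and no substituent. C5 is the carbonyl carbon of the lactone; besides C3 and O1 it bears an unlabelled oxygen by a double bond outside the ring. O1 is the ring oxygen, joined to C6 and C5. The methyl group, the para-chlorophenyl group and the carbonyl oxygen on C5 stay on their carbons.

The lactone ring is gone in the products. In the ketone `C[C:6](=[O:1])c1ccc(Cl)cc1`, C6 now bears O1 as a carbonyl oxygen and is a stereocentre no longer. In ketene `[CH2:3]=[C:5]=O`, C5 bears two double bonds, and C3 is a terminal methylene.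

On geometries from B3LYP-D3(BJ)/def2-SVP throughout: electronic energies in the gas phase, with barriers from the reactant at its lowest located minimum. Between B3LYP-D3(BJ)/def2-SVP and B3LYP-D3(BJ)/def2-TZVP this step's barrier moves by -2.4 kcal/mol: from 47.0 kcal/mol to 44.6 kcal/mol. Its class, 161 steps computed alike, has a median of -2.7 kcal/mol for that change, with eight of ten from -3.6 kcal/mol to -2.3 kcal/mol: this step lies inside that span. Add the class's median to a barrier at B3LYP-D3(BJ)/def2-SVP: in eight of ten or more of these steps the sum lay within 0.9 kcal/mol of the barrier at B3LYP-D3(BJ)/def2-TZVP; on a next step of the class allow for as much. Held against this step: the sum, 44.3 kcal/mol, lies 0.3 kcal/mol from the barrier at B3LYP-D3(BJ)/def2-TZVP, 44.6 kcal/mol: inside the allowance. With the geometries unchanged, a better level, ωB97M-V/def2-TZVP, gives this step a barrier of 54.0 kcal/mol.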